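Begin with what the forecaster could see. It had the structures, the list of bonds that change, the level and the medium. It had no number of the calculation, neither an energy nor a distance. You are in the same place now. Here is the reaction as drawn: `N[CH:7]1[NH:9][N:6]=[N:8][CH2:3]1>>[H]/[N:9]=[CH:7]/N.[N-:6]=[N+:8]=[CH2:3]`.

Read the left side with me. It is a ring of five atoms: C7, N9, N6, N8 and C3. C7 carries an exocyclic amino group and is joined to N9 and to C3. N9 bears a hydrogen and is singly bonded to N6, N6 is doubly bonded to N8, and N8 is joined to the methylene carbon C3. What stands on the right side? Two molecules: one holds N9, C7 and the amino group, and the other is the chain N6, N8, C3. So N9-N6 breaks and C7-C3 breaks, while C7-N9 rises to a double bond and C3-N8 rises to a double bond.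

What might you make of this with no computer at hand? The forecaster reasoned that both ring bonds would break in one concerted event. It argued that C7 would take on cationic character as C7-C3 stretched, and that both neighbouring nitrogens would stabilise that end. The forecaster thought the forming diazo unit would spread out any negative charge on N6. It also mistook the carbon-carbon bond for the weaker of the two, though a nitrogen-nitrogen single bond is normally the weaker. It therefore expected C7-C3 to be the more stretched bond at the transition state, with N9-N6 stretched less.

And the height of the barrier? The forecaster reasoned that the step should be uphill, since the ring would give up two sigma bonds and get only pi bonds back. It thought the amino group would lower the cost, because the amidine fragment should be unusually stable and the polarised transition state should be stabilised as well. The forecaster judged that the transition state should be central because the step would be uphill but eased by the amino group.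

Turn now to the calculation. One convention comes before any energy: barriers are counted from the minimum at the reactant end of the path; unless something else is named they are given in electronic energy, in the gas phase, at ωB97M-V/def2-TZVP//B3LYP-D3(BJ)/def2-SVP. The overall balance of the step is a 15.5 kcal/mol reaction energy in electronic energy between the minima at the two ends of the path at ωB97M-V/def2-TZVP//B3LYP-D3(BJ)/def2-SVP in the gas phase. How high is the climb? For the climb itself you get a barrier in electronic energy above the minimum at the reactant end of the path at ωB97M-V/def2-TZVP//B3LYP-D3(BJ)/def2-SVP in the gas phase that comes to 45.2 kcal/mol. The blind forecast of 31.0 kcal/mol for the barrier in electronic energy above the minimum at the reactant end of the path at ωB97M-V/def2-TZVP//B3LYP-D3(BJ)/def2-SVP in the gas phase came out 14.2 kcal/mol too low.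

Now take the ring bonds one at a time, and start with the nitrogen side. The path starts from an N9-N6 distance of 1.37 Å at the reactant end of the path and reaches an N9-N6 distance of 2.20 Å at the transition state. The forecast of 1.85 Å for N9-N6 came out 0.35 Å too short.

What about the carbon side of the ring? Compare a C7-C3 distance of 1.54 Å at the reactant end of the path with a C7-C3 distance of 2.01 Å at the transition state. As for that second bond, the forecast of 2.15 Å for C7-C3 came out 0.14 Å too long, which counts as a hit. But the guess that C7-C3 would be the more stretched bond does not hold: N9-N6 is stretched further.

Distances are one view of the saddle point, and the bonding is another. The bond orders are of Wiberg's kind, in the IAO basis and the charges are IAO charges, at B3LYP-D3(BJ)/def2-SVP. The two breaking bonds show N9-N6 with a bond order of 0.34 at the transition state and C7-C3 with a bond order of 0.48. Around the rest of the ring stand N6-N8 with a bond order of 2.33, C7-N9 with a bond order of 1.48 and C3-N8 with a bond order of 1.18.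

Two atoms of the ring are worth following for their charge. For N9 the path runs from a charge of -0.29 e on N9 at the reactant end of the path to a charge of -0.51 e on N9 at the transition state. For C3 you read a charge of -0.18 e on C3 at the reactant end of the path and then a charge of -0.28 e on C3 at the transition state.

How far have the breaking bonds come? N9-N6 stands at 71% of its change in bond order, and C7-C3 stands at 51% of its change in bond order. On average the two breaking bonds stand at 61% of their change in bond order, and the two come with a synchronicity of 0.83 at the transition state. Where does that put the saddle point along the path? The blind forecast that the transition state would be central does not hold: the saddle point is late.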